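How does the step `CC/[CH:3]=[N+:8](/C)[CH2-:6].C/[CH:4]=[CH:9]\OC(F)(F)F>>CC[C@H:3]1[N:8](C)[CH2:6][C@H:4](C)[C@@H:9]1OC(F)(F)F` run from its reactant end to its product end, which bonds change, and how high is its barrier?

At the reactant end of the path the two molecules are separate, and every bond stands as drawn. One molecule, `CC/[CH:3]=[N+:8](/C)[CH2-:6]`, holds the chain C3, N8, C6. C3 carries an ethyl group and one hydrogen and is joined to N8 by a double bond. N8 carries a methyl group and a formal positive charge. C6 is a methylene end with a formal negative charge. The other molecule, `C/[CH:4]=[CH:9]\OC(F)(F)F`, holds the double bond C9-C4. C4 carries a methyl group, and C9 carries the trifluoromethoxy group.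

The product, `CC[C@H:3]1[N:8](C)[CH2:6][C@H:4](C)[C@@H:9]1OC(F)(F)F`, has a five-membered ring made of C3, N8, C6, C4 and C9, with the ethyl group on C3, methyl groups on N8 and C4, and the trifluoromethoxy group on C9. Reading the two sides against each other, C3-C9 forms and C6-C4 forms. C3-N8 drops to a single bond, and C9-C4 drops to a single bond. The product has no formal charges.

As drawn, from left to right, this step is a 1,3-dipolar cycloaddition of an azomethine ylide to an alkene.

The calculation follows the endo transition state, with the methyl group on C4 as the reference group, and there the reacting atoms form a ring of five atoms. Energies are given in electronic energy at B3LYP-D3(BJ)/def2-SVP in the gas phase and a barrier is counted from the complex of the two partners, unless something else is named. By bond order is meant the Wiberg bond order in the IAO basis, by charge the IAO charge. The path runs in one stage.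

The atoms to watch are C3 and C9 on one side, C6 and C4 on the other: 25% of the way along the stretch of the path in which the bonds change, the electronic energy at B3LYP-D3(BJ)/def2-SVP in the gas phase lies 5.0 kcal/mol above the complex of the two partners; C3-C9 measures 2.54 Å (bond order 0.16), C6-C4 measures 2.63 Å (0.16).

Where does the transition state lie? The transition state lies at 35% of the stretch of the path in which the bonds change. The saddle point stands at a barrier of 5.7 kcal/mol at B3LYP-D3(BJ)/def2-SVP in the gas phase, in electronic energy, above the complex of the two partners. Beside it stands a barrier of 7.1 kcal/mol at ωB97M-V/def2-TZVP//B3LYP-D3(BJ)/def2-SVP in the gas phase, in electronic energy, above the complex of the two partners.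

How far have the forming bonds come at the transition state? The two forming bonds have made 24% of their change in bond order at the transition state, on average: by that measure (under 40% early, over 60% late) it is early; where it lies on the way, in per cent of the stretch, is another measure. Which of C6-C4 and C3-C9 has come further there? C6-C4 and C3-C9 are about equally far along at the transition state.

Do the two forming bonds change together or one after the other? Along the path C6-C4 and C3-C9 change together. How far along the stretch does each of them reach the midpoint of its change? C3-C9 has made half of its change by 54% of the stretch of the path in which the bonds change; C6-C4 has made half of its change by 53% of that stretch.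

Look again at C3-C9 and C6-C4: 98% of the way along the stretch of the path in which the bonds change, the electronic energy at B3LYP-D3(BJ)/def2-SVP in the gas phase lies 46.0 kcal/mol below the complex of the two partners; C3-C9 measures 1.68 Å (bond order 0.92), C6-C4 measures 1.63 Å (0.95). At 98% of that stretch the path is not yet at its end: the energy there lies 15.3 kcal/mol above the minimum at the product end of the path. The step as a whole has a reaction energy of -61.3 kcal/mol at B3LYP-D3(BJ)/def2-SVP in the gas phase, in electronic energy, between the minima at the two ends of the path.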